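`CCC[CH2:6][S:9][S@@:4](C)=[O:2]`

From the drawing: C6 carries a propyl chain and two hydrogens, one of them named H6, and its remaining neighbour is S9. S9 is bonded to S4, and S4 carries a methyl group and the doubly bonded O2. S4 is also drawn as a stereocentre. The step as drawn: `CCC[CH2:6][S:9][S@@:4](C)=[O:2]>>CCC[CH:6]=[S:9].C[S:4][OH:2]`. The step drawn here, read from left to right, is a syn elimination of a thiosulfinate over five centres, giving a thiocarbonyl compound and a sulfenic acid. On the left stands one molecule, the thiosulfinate `CCC[CH2:6][S:9][S@@:4](C)=[O:2]`. On the right stand two: the thiocarbonyl compound `CCC[CH:6]=[S:9]`, with the propyl chain on C6, and the sulfenic acid `C[S:4][OH:2]`, with the methyl group on S4 and the former H6 on O2. New on the product side is H6-O2. Gone are two bonds, H6-C6 and S9-S4. H6 passes from C6 to O2. C6-S9 rises to a double bond, and S4-O2 drops to a single bond. Both levels are run on one set of geometries, from B3LYP-D3(BJ)/def2-SVP; the comparison is of electronic energies in the gas phase; by reaction energy is meant the difference between the separate, relaxed molecules of the two sides. From B3LYP-D3(BJ)/def2-SVP to B3LYP-D3(BJ)/def2-TZVP this step's reaction energy goes from 17.3 kcal/mol to 22.9 kcal/mol: the reaction energy shifts by +5.6 kcal/mol. For this class (96 counted steps), the median shift is +7.0 kcal/mol and eight of ten fall between +5.5 kcal/mol and +8.2 kcal/mol; among those counted, this step lies inside that span. For a further step of this class, the class's rule gives that step's reaction energy at B3LYP-D3(BJ)/def2-TZVP as the one at B3LYP-D3(BJ)/def2-SVP plus 7.0 kcal/mol, give or take 1.5 kcal/mol (how far that span reaches from its median); that margin is on the change of level alone. On this step: 17.3 kcal/mol plus 7.0 kcal/mol gives 24.3 kcal/mol, where B3LYP-D3(BJ)/def2-TZVP gives 22.9 kcal/mol, 1.4 kcal/mol away, inside the margin; taken over unchanged, the value at B3LYP-D3(BJ)/def2-SVP would lie 5.6 kcal/mol from the one at B3LYP-D3(BJ)/def2-TZVP.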